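`C=C[C:4]#[N+:7][O-:8].CS(=O)(=O)/[N:3]=[CH:2]/C`

The ring where the bonds change has five atoms, C4, N7, O8, C2 and N3, and the step as drawn is `C=C[C:4]#[N+:7][O-:8].CS(=O)(=O)/[N:3]=[CH:2]/C>>C=C[C:4]1=[N:7][O:8][C@@H:2](C)[N:3]1S(C)(=O)=O`.

As drawn, from left to right, this step is a 1,3-dipolar cycloaddition of a nitrile oxide to an imine.

Reading the partners: C4 carries the vinyl group and is triply bonded to N7, which has a formal positive charge, and O8 has a formal negative charge. In the other partner, N3 carries the methanesulfonyl group and is doubly bonded to C2, which carries a methyl group and a hydrogen. Two bonds form, C4-N3 and O8-C2, and these close a five-membered ring. N3-C2 drops to a single bond. C4-N7 is triple in the drawing of the reactant and double in the product.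

Open questions for this step: how high is the barrier, from where is it counted, and what happens to the number when the level of theory or the medium changes?

One convention for these notes: unless the sentence names something else, read every energy as electronic energy at ωB97M-V/def2-TZVP on geometries from B3LYP-D3(BJ)/def2-SVP in the gas phase and every barrier as measured from the separated molecules. The calculation gives a barrier of 9.1 kcal/mol above the separated molecules, in electronic energy at ωB97M-V/def2-TZVP//B3LYP-D3(BJ)/def2-SVP in the gas phase. Move the zero, and the same saddle point carries a barrier of 17.8 kcal/mol above the complex of the two partners, in electronic energy at ωB97M-V/def2-TZVP//B3LYP-D3(BJ)/def2-SVP in the gas phase.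

The distance between the two zeros also has its own number, taken at the level of the geometries. Counted from the complex of the two partners the barrier in electronic energy at B3LYP-D3(BJ)/def2-SVP in the gas phase is 11.7 kcal/mol higher than counted from the separated molecules. One caution: in a basis of this size each partner borrows the other's basis functions once the two are close, which lowers the complex and the transition state by a few kcal/mol against the separated molecules (basis-set superposition).

Now for the level of theory, with the structures held fixed. Level after level on the same structures (the saddle point and the minima on both sides, from B3LYP-D3(BJ)/def2-SVP), the barrier in electronic energy above the separated molecules in the gas phase reads 4.4 kcal/mol at B3LYP-D3(BJ)/def2-SVP, 9.6 kcal/mol at B3LYP-D3(BJ)/def2-TZVP, 4.9 kcal/mol at PBE0-D3(BJ)/def2-SVP and 9.1 kcal/mol at ωB97M-V/def2-TZVP. Next, each shift against the level of the geometries. In electronic energy in the gas phase, the change from B3LYP-D3(BJ)/def2-SVP to B3LYP-D3(BJ)/def2-TZVP//B3LYP-D3(BJ)/def2-SVP raises the barrier, counted from the separated molecules, by 5.2 kcal/mol. For the remaining level, in electronic energy in the gas phase, the change from B3LYP-D3(BJ)/def2-SVP to PBE0-D3(BJ)/def2-SVP//B3LYP-D3(BJ)/def2-SVP moves the barrier, counted from the separated molecules, by 0.5 kcal/mol: the two values count as about the same.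

Last comes the medium, with two solvents and two continuum models for each. Starting with the polar nitrile solvent, at B3LYP-D3(BJ)/def2-SVP, in electronic energy, a conductor-like polarizable continuum model of acetonitrile in place of the gas phase raises the barrier, counted from the separated molecules, by 3.7 kcal/mol. Its second model brings a separate shift: at B3LYP-D3(BJ)/def2-SVP, in electronic energy, the SMD (solvation model based on density) continuum model of acetonitrile in place of the gas phase raises the barrier, counted from the separated molecules, by 3.5 kcal/mol. Turning to the aromatic solvent, at B3LYP-D3(BJ)/def2-SVP, in electronic energy, a conductor-like polarizable continuum model of toluene in place of the gas phase raises the barrier, counted from the separated molecules, by 2.0 kcal/mol. Its second model gives the final entry: at B3LYP-D3(BJ)/def2-SVP, in electronic energy, the SMD (solvation model based on density) continuum model of toluene in place of the gas phase raises the barrier, counted from the separated molecules, by 2.7 kcal/mol.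

Where does the step lead? The path ends with a -25.0 kcal/mol reaction energy between the minima at the two ends of the path, in electronic energy at B3LYP-D3(BJ)/def2-SVP in the gas phase. The step has a -31.5 kcal/mol reaction energy between the minima at the two ends of the path, in electronic energy at ωB97M-V/def2-TZVP//B3LYP-D3(BJ)/def2-SVP in the gas phase.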